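How high is the barrier of this step, when one saddle point can be quoted as so many different numbers?

Let us begin with the drawing: `C/[CH:8]=[CH:2]/[CH:6]=[CH:7]/C.CCC[CH:3]=[O:4]>>CCC[C@H:3]1[C@@H:8](C)[CH:2]=[CH:6][C@@H:7](C)[O:4]1`. The two ends of the diene, C8 and C7, each carry a methyl group. The carbonyl carbon C3 carries a propyl chain and is double-bonded to O4. C8-C3 and C7-O4 are the new bonds. C2-C6 rises to a double bond, while C8-C2, C6-C7 and C3-O4 drop to single bonds. The product holds a six-membered ring with one oxygen in it. The saddle point is endo, with the propyl chain as the reference group.

The step drawn here, read from left to right, is a hetero-Diels-Alder reaction of a diene with a heterodienophile.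

Before any calculation, here is how a forecaster approached it. The forecaster reasoned that a carbonyl group is a poor partner for an alkyl-substituted diene with no acid present. It argued that the orbitals of the carbon-oxygen double bond are mismatched in energy with those of the diene. The forecaster assumed that the diene must adopt the cisoid arrangement at some cost. It thought the two methyl groups would help only slightly. For the reaction energy, the forecaster reasoned that two pi bonds are traded for two sigma bonds. It expected a smaller gain than in an all-carbon case because the carbon-oxygen pi bond is strong. It expected further cost from gauche and eclipsing contacts in the substituted product ring.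

Now we need a convention: unless something else is named, barriers are counted from the separated molecules and given in electronic energy, in the gas phase, at ωB97M-V/def2-TZVP//B3LYP-D3(BJ)/def2-SVP. On that footing, the calculation gives a barrier of 24.1 kcal/mol above the separated molecules, in electronic energy at ωB97M-V/def2-TZVP//B3LYP-D3(BJ)/def2-SVP in the gas phase. The blind forecast of 33.0 kcal/mol for the barrier in electronic energy above the separated molecules at ωB97M-V/def2-TZVP//B3LYP-D3(BJ)/def2-SVP in the gas phase turned out 8.9 kcal/mol too high.

Let us walk along the kinds of energy for this same saddle point. The next rung is a barrier of 26.4 kcal/mol above the separated molecules, in electronic energy with zero-point energy at ωB97M-V/def2-TZVP//B3LYP-D3(BJ)/def2-SVP in the gas phase. Enthalpy brings a barrier of 25.4 kcal/mol above the separated molecules, in enthalpy at ωB97M-V/def2-TZVP//B3LYP-D3(BJ)/def2-SVP in the gas phase. The climb to free energy comes out as a barrier of 39.4 kcal/mol above the separated molecules, in free energy (harmonic, 1 atm) at ωB97M-V/def2-TZVP//B3LYP-D3(BJ)/def2-SVP in the gas phase. Changing the treatment of the low modes brings a barrier of 39.8 kcal/mol above the separated molecules, in free energy (low modes after Grimme, 1 atm) at ωB97M-V/def2-TZVP//B3LYP-D3(BJ)/def2-SVP in the gas phase.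

A standard state names the reference at which a free energy is counted: a fixed pressure for a gas, a fixed molarity for a dissolved species. Moving to the molar reference brings a barrier of 37.5 kcal/mol above the separated molecules, in free energy (harmonic, 1 M) at ωB97M-V/def2-TZVP//B3LYP-D3(BJ)/def2-SVP in the gas phase. Its partner with the other low-mode treatment is a barrier of 38.0 kcal/mol above the separated molecules, in free energy (low modes after Grimme, 1 M) at ωB97M-V/def2-TZVP//B3LYP-D3(BJ)/def2-SVP in the gas phase.

Now hold the structures still and change the method. Keeping the structures of the saddle point and of the minima on both sides as B3LYP-D3(BJ)/def2-SVP gave them, the barrier in electronic energy above the separated molecules in the gas phase is 19.8 kcal/mol at B3LYP-D3(BJ)/def2-SVP, 19.2 kcal/mol at B3LYP-D3(BJ)/6-31G(d), 23.1 kcal/mol at B3LYP-D3(BJ)/def2-TZVP, 17.9 kcal/mol at PBE0-D3(BJ)/def2-SVP and 24.1 kcal/mol at ωB97M-V/def2-TZVP. Step by step, going from B3LYP-D3(BJ)/def2-SVP to B3LYP-D3(BJ)/6-31G(d)//B3LYP-D3(BJ)/def2-SVP, in electronic energy in the gas phase, moves the barrier, counted from the separated molecules, by 0.6 kcal/mol: the two values count as about the same. Likewise, going from B3LYP-D3(BJ)/def2-SVP to B3LYP-D3(BJ)/def2-TZVP//B3LYP-D3(BJ)/def2-SVP, in electronic energy in the gas phase, raises the barrier, counted from the separated molecules, by 3.3 kcal/mol. Finally, going from B3LYP-D3(BJ)/def2-SVP to PBE0-D3(BJ)/def2-SVP//B3LYP-D3(BJ)/def2-SVP, in electronic energy in the gas phase, lowers the barrier, counted from the separated molecules, by 1.9 kcal/mol.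

And where does the step lead? The separated partners and product show a -26.4 kcal/mol reaction energy between the separate, relaxed molecules of the two sides, in electronic energy at ωB97M-V/def2-TZVP//B3LYP-D3(BJ)/def2-SVP in the gas phase. The path's two ends show a -21.3 kcal/mol reaction energy between the minima at the two ends of the path, in electronic energy at ωB97M-V/def2-TZVP//B3LYP-D3(BJ)/def2-SVP in the gas phase. The same ends also show a -18.9 kcal/mol reaction energy between the minima at the two ends of the path, in electronic energy at B3LYP-D3(BJ)/def2-SVP in the gas phase. The blind forecast of -17.0 kcal/mol for the reaction energy in electronic energy between the separate, relaxed molecules of the two sides at ωB97M-V/def2-TZVP//B3LYP-D3(BJ)/def2-SVP in the gas phase turned out 9.4 kcal/mol too high.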